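`c1ccc([C:6](/[CH:9]=[CH:8]\[CH3:1])=[O:7])cc1>>c1ccc(/[C:6](=[CH:9]/[CH:8]=[CH2:1])[OH:7])cc1`

`O=[N+]([O-])c1ccc([C:6](/[CH:9]=[CH:8]\[CH3:1])=[O:7])cc1>>O=[N+]([O-])c1ccc(/[C:6](=[CH:9]/[CH:8]=[CH2:1])[OH:7])cc1`

The two reactions shown share their class: either one, taken from left to right as drawn, is a [1,5] sigmatropic shift of hydrogen from a methyl group, cis to the carbonyl group, to the oxygen of an enone or enal, giving a dienol.

One group is swapped between the two structures: the group on C6 is a plain phenyl ring in the phenyl member and a ring with a nitro group in the 4-nitrophenyl member. On the left-hand side each member is an aryl ketone: O7 is double-bonded to C6, C6 is bonded to C9, C9 and C8 share a double bond, and C8 carries the methyl carbon C1, with H1 as one of its hydrogens. On the right-hand side each member is a dienol: the former H1 sits on O7, making a hydroxyl group on C6, and C1 is a methylene end. The bond changes are the same in both members. H1-O7 forms and H1-C1 breaks. C1-C8 rises to a double bond, and C9-C6 rises to a double bond. C8-C9 drops to a single bond, and C6-O7 drops to a single bond. On both sides the ring is bonded directly to C6, an atom whose bonds change. The nitro group is further off, on the ring carbon opposite the one bonded to C6.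

Lower means more negative or less positive, and a lower member is named only where the two differ by more than 1.0 kcal/mol; the structures of reactants and products were optimised once, in the gas phase, and both media use them; both reaction energies are defined alike: the difference between the reactant and the product, each at its lowest located minimum, with the left-hand side subtracted; only the medium changes; the reaction energies stay electronic and at B3LYP-D3(BJ)/def2-SVP. Taken in the gas phase, the reaction energy is 9.9 kcal/mol in the phenyl member's case and 8.4 kcal/mol in the 4-nitrophenyl member's; the two differ by 1.5 kcal/mol, with the 4-nitrophenyl member the lower. In a conductor-like polarizable continuum model of acetonitrile, 8.9 kcal/mol is computed as the reaction energy of the phenyl member, 6.9 kcal/mol as that of the 4-nitrophenyl member, so that the 4-nitrophenyl member lies 2.0 kcal/mol lower. Subtracting the phenyl member's reaction energy from the 4-nitrophenyl member's gives the energy of a formal exchange: the 4-nitrophenyl member's reaction forwards, the phenyl member's backwards. On going from the gas phase to the conductor-like model of acetonitrile the reaction energy of the phenyl member shifts by -1.0 kcal/mol, the one of the 4-nitrophenyl member by -1.5 kcal/mol: the difference goes from -1.5 kcal/mol to -2.0 kcal/mol, a change of 0.5 kcal/mol. In this class, where 148 pairs of 120 reactions are counted, the median shift of a reaction energy is 1.1 kcal/mol in size, the median change of a difference 0.3 kcal/mol; eight in ten differences change by 0.7 kcal/mol or less; ranking is possible in the gas phase for 89 pairs: in the conductor-like model of acetonitrile the ranking comes out the same in 85, opposite in none, too close to call in 4; this pair was itself counted for the class. In the case of one more pair from this class, the difference in the gas phase is kept as the estimate in the conductor-like model of acetonitrile, with 0.7 kcal/mol either way covering eight cases out of ten; of the 89 ranked pairs the ranking survives in 85; a difference changes by 0.3 kcal/mol in the median, a reaction energy on its own shifts by 1.1 kcal/mol: at least twice as much; whether the continuum model is right in itself, these counts do not say. Carried over unchanged, this pair's difference would be off by 0.5 kcal/mol, within the 0.7 kcal/mol allowed; the ranking is the same both times: the 4-nitrophenyl member lies lower in the gas phase and in the conductor-like model of acetonitrile.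

How often such an estimate holds was counted on some computed cases of the class; for further cases it may hold less often.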